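`CS(=O)(=O)[C:3]([CH:8]=[CH2:5])=[CH2:2].c1coc([CH:4]=[O:9])n1`

The methanesulfonyl group sits on C3 of the diene `[CH2:5]=[CH:8][C:3](=[CH2:2])S(C)(=O)=O`, next to the methylene end C2, and C8 links C3 to the other methylene end, C5. In `[O:9]=[CH:4]c1ncco1` the oxazole ring sits on the aldehyde carbon C4, which carries O9. The whole step as drawn is `CS(=O)(=O)[C:3]([CH:8]=[CH2:5])=[CH2:2].c1coc([CH:4]=[O:9])n1>>CS(=O)(=O)[C:3]1=[CH:8][CH2:5][O:9][C@@H:4](c2ncco2)[CH2:2]1`.

As drawn, from left to right, this step is a hetero-Diels-Alder reaction of a diene with a heterodienophile.

Two bonds form, C2-C4 and C5-O9, and they close a six-membered ring that holds O9. C3-C8 rises to a double bond, and the methanesulfonyl group stays on C3. C2-C3 drops to a single bond, C8-C5 drops to a single bond, and C4-O9 drops to a single bond.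

The forecaster reasoned that the methanesulfonyl group and the aldehyde were both electron-poor, so that neither partner would act as a good donor. The frontier orbital gap should stay large. The oxazole ring was thought to offer little help with the barrier. The forecaster argued that a carbonyl group would give up a strong carbon-oxygen pi bond for a weak carbon-oxygen sigma bond. The forecaster assumed that trading two pi bonds for two sigma bonds would still drive the reaction.

How high is the saddle point between these structures? Unless something else is named, an energy here is an electronic energy at ωB97M-V/def2-TZVP on geometries from B3LYP-D3(BJ)/def2-SVP in the gas phase and a barrier is counted from the separated molecules. This step's numbers are for its exo transition state, which lies above the endo one. The calculation gives a barrier of 23.4 kcal/mol in electronic energy above the separated molecules at ωB97M-V/def2-TZVP//B3LYP-D3(BJ)/def2-SVP in the gas phase. On the height of the climb, the blind forecast of 28.0 kcal/mol for the barrier in electronic energy above the separated molecules at ωB97M-V/def2-TZVP//B3LYP-D3(BJ)/def2-SVP in the gas phase turned out 4.6 kcal/mol too high.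

The two partners also form a complex at the reactant end of the path, and that minimum is a second starting point. From it the climb comes out as a barrier of 27.9 kcal/mol in electronic energy above the complex of the two partners at ωB97M-V/def2-TZVP//B3LYP-D3(BJ)/def2-SVP in the gas phase. Counted from the complex of the two partners the barrier in electronic energy at B3LYP-D3(BJ)/def2-SVP in the gas phase is 7.1 kcal/mol higher than counted from the separated molecules. The depth of the complex is no sharp number here: in a double-zeta basis close partners borrow each other's basis functions, and that lowers both the complex and the transition state by a few kcal/mol against the separated molecules.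

Now keep the geometries and change the method. On the geometries optimised at B3LYP-D3(BJ)/def2-SVP, the saddle point's and those of the minima on both sides, the barrier in electronic energy above the separated molecules in the gas phase comes to 17.7 kcal/mol at B3LYP-D3(BJ)/def2-SVP, 25.1 kcal/mol at B3LYP/6-31G(d), 21.9 kcal/mol at ωB97X-D/def2-SVP and 23.4 kcal/mol at ωB97M-V/def2-TZVP. Taken against the method that made the geometries, from B3LYP-D3(BJ)/def2-SVP to B3LYP/6-31G(d)//B3LYP-D3(BJ)/def2-SVP the barrier, counted from the separated molecules, rises by 7.4 kcal/mol; both barriers are in electronic energy in the gas phase. In the same comparison, from B3LYP-D3(BJ)/def2-SVP to ωB97X-D/def2-SVP//B3LYP-D3(BJ)/def2-SVP the barrier, counted from the separated molecules, rises by 4.2 kcal/mol; both barriers are in electronic energy in the gas phase.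

Continuum solvent comes last. Going from the gas phase to a conductor-like polarizable continuum model of acetonitrile at B3LYP-D3(BJ)/def2-SVP, in electronic energy, raises the barrier, counted from the separated molecules, by 1.1 kcal/mol. A second treatment of that solvent comes next: going from the gas phase to the SMD (solvation model based on density) continuum model of acetonitrile at B3LYP-D3(BJ)/def2-SVP, in electronic energy, moves the barrier, counted from the separated molecules, by 0.1 kcal/mol: the two values count as about the same. For the other solvent, going from the gas phase to a conductor-like polarizable continuum model of toluene at B3LYP-D3(BJ)/def2-SVP, in electronic energy, moves the barrier, counted from the separated molecules, by 0.6 kcal/mol: the two values count as about the same. Its second treatment closes the series: going from the gas phase to the SMD (solvation model based on density) continuum model of toluene at B3LYP-D3(BJ)/def2-SVP, in electronic energy, moves the barrier, counted from the separated molecules, by 0.2 kcal/mol: the two values count as about the same.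

Where does the step lead? The path ends with a -26.9 kcal/mol reaction energy in electronic energy between the minima at the two ends of the path at ωB97M-V/def2-TZVP//B3LYP-D3(BJ)/def2-SVP in the gas phase. The calculation also holds a -22.1 kcal/mol reaction energy in electronic energy between the minima at the two ends of the path at B3LYP-D3(BJ)/def2-SVP in the gas phase. Beside these stands a -33.4 kcal/mol reaction energy in electronic energy between the separate, relaxed molecules of the two sides at ωB97M-V/def2-TZVP//B3LYP-D3(BJ)/def2-SVP in the gas phase. The blind forecast of -15.0 kcal/mol for the reaction energy in electronic energy between the separate, relaxed molecules of the two sides at ωB97M-V/def2-TZVP//B3LYP-D3(BJ)/def2-SVP in the gas phase turned out 18.4 kcal/mol too high.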